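Question: for the reaction `CC[C:8]#[N:3].O[CH:6]([OH:2])[CH3:9]>>O[CH:6]=[O:2].CC/[C:8](=[N:3]/[H])[CH3:9]`, how high is the barrier, how long are the two breaking bonds at the saddle point, and where between reactants and products does the transition state stand?

The forecaster thought first of a group transfer around a ring, with a hydrogen and a methyl group handed from one molecule to the other. The drawn structures show the changes. In the reactants `O[CH:6]([OH:2])[CH3:9]` and `CC[C:8]#[N:3]`, H2 sits on O2 and the methyl carbon C9 sits on C6. In the products `O[CH:6]=[O:2]` and `CC/[C:8](=[N:3]/[H])[CH3:9]`, the former H2 sits on N3 and C9 sits on C8. The bonds C9-C8 and H2-N3 form, while C6-C9 and O2-H2 break. The reacting atoms H2, O2, C6, C9, C8 and N3 form a ring of six atoms at the transition state.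

The forecaster reasoned that moving an unactivated methyl group between two carbons should be intrinsically costly. It argued that C9 would have to take up a nearly five-coordinate arrangement with no pi system to stabilise it. The forecaster judged the nitrile carbon to be only a weak electrophile, and it expected a further cost from bending the nitrile out of line. Some help was expected from the second hydroxyl group on C6, which the forecaster thought would stabilise the developing carbonyl group. It also reasoned that delivery of the proton to N3 should make C8 a better electrophile. The forecaster concluded that the barrier would nonetheless exceed those usual for hydrogen transfers.

For the geometry, the forecaster expected the heavy-atom motion to matter above all, so that C6-C9 should be strongly stretched with a flattened methyl group between the two carbons. The proton was thought to be harder to place. The forecaster argued that N3 would be a weak base until C8 begins to take on the methyl group, while it reasoned that O2 should turn more acidic as the carbonyl group develops. It therefore expected H2 to be partly transferred but closer to O2. The forecaster inferred that a stretched carbon-carbon bond and a partly moved proton would make the transition state central.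

The saddle point and the energies are the RGD1 data set's: electronic energies at B3LYP-D3/TZVP in the gas phase, each side as the set optimised it, each molecule on its own. The set assigned the saddle point to this reaction with a trained classifier and reports no path followed from it at a DFT level. Bond orders (Wiberg, IAO basis) and IAO charges are ours, at B3LYP-D3(BJ)/def2-SVP on the set's geometries.

The optimised saddle point has C6-C9 measuring 2.15 Å at the transition state. On this carbon-carbon distance, the forecast of 2.10 Å for C6-C9 came out 0.05 Å too short, which counts as a hit. The methyl carbon's other contact appears as C9-C8 measuring 2.22 Å. For the proton, the geometry shows O2-H2 measuring 1.23 Å, beside H2-N3 measuring 1.24 Å. The forecast of 1.15 Å for O2-H2 came out 0.08 Å too short, which counts as a hit.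

The bond orders tell how far each bond has come. For the two breaking bonds, C6-C9 has made 56% of its change in bond order, and O2-H2 has made 54% of its change in bond order. For the two forming bonds, H2-N3 has made 52% of its change in bond order, and C9-C8 has made 35% of its change in bond order. Across the ring, on average the four forming and breaking bonds stand at 49% of their change in bond order, and the calculation assigns a synchronicity of 0.90 at the transition state. As to the position of the saddle point: the blind forecast that the transition state would be central holds: the transition state is central.

Now the energies. The two sides are set apart by a -4.5 kcal/mol reaction energy. The back reaction faces a reverse barrier of 69.5 kcal/mol above the separate products. In the forward direction the calculation finds a 64.9 kcal/mol barrier above the separate reactants. For this last quantity, the blind forecast of 75.0 kcal/mol for the barrier came out 10.1 kcal/mol too high.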